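`CN1[CH2:4][CH:8]=[CH:9][CH2:7]1>>Cn1[cH:4][cH:8][cH:9][cH:7]1.[H][H]`

`CN1[CH2:4][CH:8]=[C:9](Cl)[CH2:7]1>>Cn1[cH:4][cH:8][c:9](Cl)[cH:7]1.[H][H]`

The two reactions drawn here belong to one class: read from left to right, each is a loss of dihydrogen from a five-membered ring (a 1,4-elimination across the ring).

The single change between the two structures is the group on C9: hydrogen in the hydrogen member, chlorine in the chloro member. Each molecule is a five-membered ring of one nitrogen and four carbons, with a methyl group on the nitrogen and one carbon-carbon double bond, C8-C9. The nitrogen is bonded to C4 and C7, and each of these carbons carries two hydrogens; H4 on C4 and H7 on C7 are the two that leave. In both members, H4-C4 and C7-H7 break and H4-H7 forms. C4-C8 and C9-C7 rise to double bonds, and C8-C9 drops to a single bond. C9 is directly bonded to C7, which loses H7, and C8 stands between C9 and C4. Each ring product is a pyrrole with the methyl group on nitrogen, and that of the chloro member keeps chlorine on C9. Dihydrogen is the other product in both.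

No lower barrier is named where the two lie within 1.0 kcal/mol; every barrier below is computed at B3LYP-D3(BJ)/def2-SVP in the gas phase; a barrier means, for both members, the height above the reactant at its lowest located minimum; both kinds of energy rest on the geometries computed at B3LYP-D3(BJ)/def2-SVP, and the harmonic frequencies are computed there too; 298.15 K and 1 atm, ideal gas, are the conditions of the free energies. In electronic energy, the hydrogen member has a barrier of 45.2 kcal/mol and the chloro member one of 46.9 kcal/mol; the hydrogen member's is the lower by 1.7 kcal/mol. In free energy the calculation gives 41.3 kcal/mol for the hydrogen member and 43.0 kcal/mol for the chloro member: the hydrogen member has the lower one, by 1.7 kcal/mol. From electronic energy to free energy the hydrogen member's barrier moves by -3.9 kcal/mol and the chloro member's by -3.9 kcal/mol: taken as the chloro member's barrier less the hydrogen member's, the gap is +1.7 kcal/mol before the change and after, no move to the tenth. With 213 pairs of 178 reactions of this class counted, a single barrier moves by a median of 4.1 kcal/mol, the gap of a pair by a median of 0.3 kcal/mol, signs left aside; eight of ten gaps keep within 0.6 kcal/mol; the order that is called in electronic energy, in 60 pairs, stands in free energy in 41, is turned round in none and is too close to call in 19; this pair is among those counted. If a further pair of this class is in question, take the gap in electronic energy as the estimate of the gap in free energy, usually to within 0.6 kcal/mol; the barriers themselves move at least twice as far: 4.1 kcal/mol in the median against 0.3 kcal/mol; these numbers leave aside how near the harmonic treatment comes to the truth. This pair's gap moves by 0.0 kcal/mol, within the 0.6 kcal/mol that eight of ten keep; and the order stands: the lower barrier is the hydrogen member's in electronic energy and in free energy.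

How often such an estimate holds was counted on some computed cases of the class; for further cases it may hold less often.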